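Which bonds change when this ring comes apart, and what does the calculation make of the two sides?

Start with the groups in the reaction as drawn: `C[C:1](C)(c1cccc(F)c1)[c:5]1[n:9][o:6][c:8](=O)[o:3]1>>C[C:1](C)(c1cccc(F)c1)[N:9]=[C:5]=[O:3].O=[C:8]=[O:6]`. The dioxazolone `CC(C)(c1cccc(F)c1)c1noc(=O)o1` is a five-membered ring of two carbons, two oxygens and one nitrogen. As drawn, from left to right, this step is a loss of carbon dioxide from a dioxazolone to an isocyanate (the Lossen type).

Ring atom C5 carries C1, a carbon with two methyl groups, a meta-fluorophenyl group and no hydrogen. Ring atom C8 carries a carbonyl oxygen outside the ring, and N9, next to C5, carries no substituent.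

On the product side stand two molecules: the isocyanate `C[C:1](C)([N:9]=[C:5]=[O:3])c1cccc(F)c1` and carbon dioxide, `O=[C:8]=[O:6]`. One bond is new: C1-N9 forms, between the side-chain carbon and the ring nitrogen. Three bonds are lost. C1-C5 breaks, which parts the side chain from the ring carbon. N9-O6 breaks and C8-O3 breaks, and these two cuts divide the ring into two fragments. One fragment, made of N9, C5 and O3, ends up in the isocyanate. The other, made of C8, O6 and the carbonyl oxygen, is the carbon dioxide. In the isocyanate C5-O3 rises to a double bond, and in the carbon dioxide O6-C8 rises to a double bond.

Throughout this class one molecule becomes two; each reaction energy is the difference between the separate, relaxed molecules of the two sides: what the product side has, less what the reactant side has; everything here is at B3LYP-D3(BJ)/def2-SVP in the gas phase, the geometries and harmonic frequencies too. This step has an electronic reaction energy of -41.7 kcal/mol; with zero-point energy it stands at -44.5 kcal/mol: a correction of -2.8 kcal/mol. Zero-point energy is what vibrations hold even at absolute zero; two molecules made from one have fewer vibrations together than the one had. Whatever the class, over 8,144 computed steps in which one molecule becomes two, the largest with 24 non-hydrogen atoms, the middle one of the corrections is -3.8 kcal/mol; four in five stay between -5.0 kcal/mol and -2.4 kcal/mol; without a class to go by, the estimate is the electronic reaction energy less 3.8 kcal/mol, give or take 1.4 kcal/mol. Counting this class alone, 256 steps give a median correction of -2.6 kcal/mol, four in five between -2.8 kcal/mol and -2.5 kcal/mol; the step told here stands at the lower end of that range. The class's rule gives a further step's reaction energy with zero-point energy as its electronic reaction energy less 2.6 kcal/mol, give or take 0.2 kcal/mol (how far that range reaches from its median); it is the correction's spread that the margin measures: how accurate the reaction energy is at this level is another matter. Here the rule by the count of molecules yields -45.5 kcal/mol and the calculation -44.5 kcal/mol: a gap of 1.0 kcal/mol, inside that rule's margin of 1.4 kcal/mol. Worked with the class's median, -41.7 kcal/mol less 2.6 kcal/mol comes to -44.3 kcal/mol, 0.2 kcal/mol from the computed -44.5 kcal/mol, inside the class's margin of 0.2 kcal/mol; on this step the class's rule is the closer of the two.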